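Two bonds have to be made in `[CH:4]#[N+:1][NH-:5].CCOC(=O)[C:7]1=[CH:9]CCCC1>>CCOC(=O)[C@@:7]12CCCC[C@@H:9]1[NH:5][N:1]=[CH:4]2`, C4-C7 and N5-C9, and none of the drawn bonds has to be broken outright. As drawn, from left to right, this step is a 1,3-dipolar cycloaddition of a nitrile imine to an alkene.

In the smaller reactant, C4 carries one hydrogen and a triple bond to N1, which bears a formal positive charge, while N5 carries one hydrogen and the formal negative charge. In the other reactant, C7 and C9 are the two ends of the double bond in a six-membered ring; C7 also carries the ester group and C9 one hydrogen. C4 therefore ends up on C7 and N5 on C9, and C7-C9 drops to a single bond. C4-N1 is drawn triple on the left and double on the right. The drawn product holds a five-membered ring of C4, N1, N5, C9 and C7, fused to the six-membered ring along C7-C9.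

The saddle point and the minima on both sides were optimised at B3LYP-D3(BJ)/def2-SVP in the gas phase, and every other level in this discussion is a single point on those structures. At the saddle point the reacting atoms form a ring of five atoms, in the s-cis form: the non-reacting carbonyl group on C7 has its oxygen on the same side of its bond to C7 as the double bond C7-C9. How high does this saddle point lie, and how far does that number differ from level to level?

The setting, unless another is named: electronic energy, B3LYP-D3(BJ)/def2-SVP, the gas phase; a barrier is measured from the separated molecules. Each shift is counted from the level of the optimisation. With the structures held as they are, from B3LYP-D3(BJ)/def2-SVP to B3LYP-D3(BJ)/def2-TZVP//B3LYP-D3(BJ)/def2-SVP the barrier, counted from the separated molecules, rises by 3.3 kcal/mol; both barriers are in electronic energy in the gas phase. The energies are then repeated on those structures, and from B3LYP-D3(BJ)/def2-SVP to M06-2X/6-311+G(d,p)//B3LYP-D3(BJ)/def2-SVP the barrier, counted from the separated molecules, rises by 2.5 kcal/mol; both barriers are in electronic energy in the gas phase. The third single point stands beside it: from B3LYP-D3(BJ)/def2-SVP to M06-2X/6-31G(d)//B3LYP-D3(BJ)/def2-SVP the barrier, counted from the separated molecules, rises by 1.2 kcal/mol; both barriers are in electronic energy in the gas phase. A fourth comes next: from B3LYP-D3(BJ)/def2-SVP to PBE0-D3(BJ)/def2-SVP//B3LYP-D3(BJ)/def2-SVP the barrier, counted from the separated molecules, moves by 0.6 kcal/mol, which counts as about the same; both barriers are in electronic energy in the gas phase. The fifth closes the series: from B3LYP-D3(BJ)/def2-SVP to PBE0-D3(BJ)/def2-TZVP//B3LYP-D3(BJ)/def2-SVP the barrier, counted from the separated molecules, rises by 2.1 kcal/mol; both barriers are in electronic energy in the gas phase.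

The barriers themselves come next, in the same order of levels. Keeping the structures of the saddle point and of the minima on both sides as B3LYP-D3(BJ)/def2-SVP gave them, the barrier in electronic energy above the separated molecules in the gas phase is 4.2 kcal/mol at B3LYP-D3(BJ)/def2-SVP, 7.5 kcal/mol at B3LYP-D3(BJ)/def2-TZVP, 6.7 kcal/mol at M06-2X/6-311+G(d,p), 5.4 kcal/mol at M06-2X/6-31G(d), 3.6 kcal/mol at PBE0-D3(BJ)/def2-SVP and 6.3 kcal/mol at PBE0-D3(BJ)/def2-TZVP.

What remains is the other end of the path, from the separated reactants to the product `CCOC(=O)[C@]12C=NN[C@H]1CCCC2`. For the level of the optimisation the figure is a -59.9 kcal/mol reaction energy at B3LYP-D3(BJ)/def2-SVP in the gas phase, in electronic energy, between the separate, relaxed molecules of the two sides. Beside it stands a -53.0 kcal/mol reaction energy at B3LYP-D3(BJ)/def2-TZVP//B3LYP-D3(BJ)/def2-SVP in the gas phase, in electronic energy, between the separate, relaxed molecules of the two sides. The next two single points give a -65.4 kcal/mol reaction energy at M06-2X/6-311+G(d,p)//B3LYP-D3(BJ)/def2-SVP in the gas phase, in electronic energy, between the separate, relaxed molecules of the two sides and a -69.0 kcal/mol reaction energy at M06-2X/6-31G(d)//B3LYP-D3(BJ)/def2-SVP in the gas phase, in electronic energy, between the separate, relaxed molecules of the two sides. The series ends with a -68.8 kcal/mol reaction energy at PBE0-D3(BJ)/def2-SVP//B3LYP-D3(BJ)/def2-SVP in the gas phase, in electronic energy, between the separate, relaxed molecules of the two sides and a -63.4 kcal/mol reaction energy at PBE0-D3(BJ)/def2-TZVP//B3LYP-D3(BJ)/def2-SVP in the gas phase, in electronic energy, between the separate, relaxed molecules of the two sides.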